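In `O=[S@@:2](c1ccc(C(F)(F)F)cc1)[O:6][CH2:1][C:3](Cl)=[CH2:8]>>O=[S:2](c1ccc(C(F)(F)F)cc1)([CH2:8][C:3](Cl)=[CH2:1])=[O:6]`, the bond C8-S2 has to be made and the bond C1-O6 has to be broken. The step drawn here, read from left to right, is a [2,3] rearrangement of an allyl sulfinate to an allyl sulfone. On the left, S2 carries the aryl ring with its trifluoromethyl group, a doubly bonded oxygen and O6. From O6 the chain leads through the methylene carbon C1 to C3, which bears the chlorine and is double-bonded to C8. On the right, S2 keeps the same aryl ring and holds two doubly bonded oxygens, one of them O6, and the new bond C8-S2 ties the chain to sulfur through its other end. The drawn structures demand two further changes in the chain: C3-C1 rises to a double bond and C8-C3 drops to a single bond. O6-S2 rises to a double bond. The chlorine stays on C3 throughout.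

At the saddle point the reacting atoms S2, O6, C1, C3 and C8 form a ring of five atoms. That saddle point and the minima on both sides were optimised at B3LYP-D3(BJ)/def2-SVP in the gas phase, and every other level named below is a single point on those structures. How high does the saddle point lie above the reactant? How far does that number differ when the same structures are taken to other levels? And which sign does the balance between reactant and product carry at each level? Unless something else is named, an energy here is an electronic energy at B3LYP-D3(BJ)/def2-SVP in the gas phase and a barrier is counted from the reactant at its lowest located minimum.

The shifts come before the barriers themselves, and the levels run through three basis sets with one functional, then on to two other functionals. Going from B3LYP-D3(BJ)/def2-SVP to M06-2X/6-31G(d)//B3LYP-D3(BJ)/def2-SVP, in electronic energy in the gas phase, raises the barrier, counted from the reactant at its lowest located minimum, by 6.7 kcal/mol. With a second basis set, going from B3LYP-D3(BJ)/def2-SVP to M06-2X/6-311+G(d,p)//B3LYP-D3(BJ)/def2-SVP, in electronic energy in the gas phase, raises the barrier, counted from the reactant at its lowest located minimum, by 6.7 kcal/mol. With the third basis set of this series, going from B3LYP-D3(BJ)/def2-SVP to M06-2X/def2-TZVP//B3LYP-D3(BJ)/def2-SVP, in electronic energy in the gas phase, raises the barrier, counted from the reactant at its lowest located minimum, by 2.2 kcal/mol. Turning to another functional, going from B3LYP-D3(BJ)/def2-SVP to PBE0-D3(BJ)/def2-SVP//B3LYP-D3(BJ)/def2-SVP, in electronic energy in the gas phase, raises the barrier, counted from the reactant at its lowest located minimum, by 1.2 kcal/mol. For the last of the five single points, going from B3LYP-D3(BJ)/def2-SVP to ωB97M-V/def2-TZVP//B3LYP-D3(BJ)/def2-SVP, in electronic energy in the gas phase, moves the barrier, counted from the reactant at its lowest located minimum, by 0.7 kcal/mol: the two values count as about the same.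

What stands at each level as the barrier itself? The starting point for this saddle point is a barrier of 36.7 kcal/mol at B3LYP-D3(BJ)/def2-SVP in the gas phase, in electronic energy, above the reactant at its lowest located minimum. The series of single points opens with a barrier of 43.4 kcal/mol at M06-2X/6-31G(d)//B3LYP-D3(BJ)/def2-SVP in the gas phase, in electronic energy, above the reactant at its lowest located minimum. Next comes a barrier of 43.4 kcal/mol at M06-2X/6-311+G(d,p)//B3LYP-D3(BJ)/def2-SVP in the gas phase, in electronic energy, above the reactant at its lowest located minimum, and after it stands a barrier of 38.9 kcal/mol at M06-2X/def2-TZVP//B3LYP-D3(BJ)/def2-SVP in the gas phase, in electronic energy, above the reactant at its lowest located minimum. The remaining two are a barrier of 37.9 kcal/mol at PBE0-D3(BJ)/def2-SVP//B3LYP-D3(BJ)/def2-SVP in the gas phase, in electronic energy, above the reactant at its lowest located minimum and a barrier of 37.4 kcal/mol at ωB97M-V/def2-TZVP//B3LYP-D3(BJ)/def2-SVP in the gas phase, in electronic energy, above the reactant at its lowest located minimum.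

Now the reaction energies, in the same order of levels. The geometry's own level gives a reaction energy of 4.4 kcal/mol at B3LYP-D3(BJ)/def2-SVP in the gas phase, in electronic energy, between the reactant and the product, each at its lowest located minimum. The single points continue with a reaction energy of 2.2 kcal/mol at M06-2X/6-31G(d)//B3LYP-D3(BJ)/def2-SVP in the gas phase, in electronic energy, between the reactant and the product, each at its lowest located minimum and a reaction energy of 2.8 kcal/mol at M06-2X/6-311+G(d,p)//B3LYP-D3(BJ)/def2-SVP in the gas phase, in electronic energy, between the reactant and the product, each at its lowest located minimum. Next comes a reaction energy of -7.6 kcal/mol at M06-2X/def2-TZVP//B3LYP-D3(BJ)/def2-SVP in the gas phase, in electronic energy, between the reactant and the product, each at its lowest located minimum. Then stands a reaction energy of 0.7 kcal/mol at PBE0-D3(BJ)/def2-SVP//B3LYP-D3(BJ)/def2-SVP in the gas phase, in electronic energy, between the reactant and the product, each at its lowest located minimum. The series closes with a reaction energy of -9.9 kcal/mol at ωB97M-V/def2-TZVP//B3LYP-D3(BJ)/def2-SVP in the gas phase, in electronic energy, between the reactant and the product, each at its lowest located minimum.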